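Start at the reactant end of the path and trust only what the drawing shows: `CO[C:1](=[CH2:3])[CH-:7][N+:5](Cc1ccccc1)=[CH2:2]>>CO[C:1]1=[CH:7][N:5](Cc2ccccc2)[CH2:2][CH2:3]1`. As drawn, from left to right, this step is a 1,5-electrocyclisation of a C-vinyl azomethine ylide.

Read the left side atom by atom. N5 carries the benzyl group and a formal positive charge. It is double-bonded to the methylene carbon C2 and single-bonded to C7. C7 bears one hydrogen and a formal negative charge, and it is joined to C1. C1 carries the methoxy group and a double bond to the methylene carbon C3. Count along the chain: C2, N5, C7, C1, C3. That makes five atoms, with a methylene carbon at each end.

Now read the right side. The drawn product holds a five-membered ring and carries no formal charge. C1 and C7 share the double bond of the ring, N5 stands between C7 and C2, and C3 is bonded to both C1 and C2. The benzyl group stays on N5 and the methoxy group stays on C1.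

Compare the two drawings bond by bond. C2-C3 forms and closes the ring. N5-C2 drops to a single bond. C1-C3 drops to a single bond. C7-C1 rises to a double bond. The drawing leaves open where the transition state lies and how high it stands, and a sceptic wants the terms of any answer stated.

Terms first: the level is B3LYP-D3(BJ)/def2-SVP in the gas phase, the energies are given in electronic energy and a barrier is counted from the minimum at the reactant end of the path, unless something else is named. Likewise, bond orders are Wiberg bond orders in the IAO basis and charges are IAO charges.

Now look at C2 and C3, the pair that must bond. What separates them, and at what energy? At 3% of the stretch of the path in which the bonds change, the electronic energy at B3LYP-D3(BJ)/def2-SVP in the gas phase is 4.3 kcal/mol above the minimum at the reactant end of the path, with C2-C3 at 2.89 Å (bond order 0.19).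

Where does the transition state lie? The transition state lies at 40% of the stretch of the path in which the bonds change.

How high does it stand? The calculation gives an 8.6 kcal/mol barrier at B3LYP-D3(BJ)/def2-SVP in the gas phase, in electronic energy, above the minimum at the reactant end of the path. Beside it stands a 7.9 kcal/mol barrier at ωB97M-V/def2-TZVP//B3LYP-D3(BJ)/def2-SVP in the gas phase, in electronic energy, above the minimum at the reactant end of the path.

And how much of the bond change has happened there? Judged by how far the bond change has come at the transition state, 31% (under 40% early, over 60% late), the transition state is early; the per cent of the stretch says where it lies on the way, which is another measure.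

Where along the stretch does C2-C3, the new bond, reach the middle of its change? C2-C3 has made half of its change by 54% of the stretch of the path in which the bonds change. The path has a single stage.

A sceptic checks the same pair once more. What separates C2 and C3 now, and at what energy? At 96% of the stretch of the path in which the bonds change, the electronic energy at B3LYP-D3(BJ)/def2-SVP in the gas phase is 22.3 kcal/mol below the minimum at the reactant end of the path, with C2-C3 at 1.72 Å (bond order 0.95). From the point at 96% of that stretch the energy has 15.2 kcal/mol yet to fall to the minimum at the product end of the path. The calculation finds a reaction energy of -37.5 kcal/mol at B3LYP-D3(BJ)/def2-SVP in the gas phase, in electronic energy, between the minima at the two ends of the path.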